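The hydrogen member: `[CH:2]#[N+:7][CH2-:1].C[C:6]#[C:9]c1cccc([N+](=O)[O-])c1>>C[C:6]1=[C:9](c2cccc([N+](=O)[O-])c2)[CH:2]=[N:7][CH2:1]1`. The methyl member: `C[C:2]#[N+:7][CH2-:1].C[C:6]#[C:9]c1cccc([N+](=O)[O-])c1>>C[C:2]1=[N:7][CH2:1][C:6](C)=[C:9]1c1cccc([N+](=O)[O-])c1`. Each of the two reactions drawn here, read from left to right, is a 1,3-dipolar cycloaddition of a nitrile ylide to an alkyne.

Both members share one alkyne, in which C6 and C9 are joined by a triple bond; C6 carries a methyl group and C9 a phenyl ring with a nitro group in the meta position. Both also share the skeleton of the nitrile ylide: a methylene end, C1, drawn with a formal negative charge, is bound to N7, drawn with a formal positive charge, and N7 is triply bonded to C2. In each reaction C2-C9 forms and C1-C6 forms, and these two new bonds join the ends of the ylide to the alkyne. C9-C6 drops from a triple to a double bond, and so does C2-N7. No bond breaks in either drawing. The one group that differs sits on C2: the hydrogen member has a hydrogen atom there, the methyl member a methyl group. The changed group therefore stands directly on an atom that takes a new bond. The nitro group lies further off, on the ring attached at C9. Each product holds a five-membered ring of four carbons and one nitrogen, with one carbon-carbon and one carbon-nitrogen double bond. In that ring C1 is a methylene group between N7 and C6, C6 keeps its methyl group, C9 keeps its nitrophenyl ring, and C2 keeps its hydrogen atom or methyl group.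

All barriers here come from one level, B3LYP-D3(BJ)/def2-SVP, in the gas phase; a barrier means, for both members, the height above the separated molecules; one set of geometries, from B3LYP-D3(BJ)/def2-SVP, serves both kinds of energy, and the harmonic frequencies come from there too; gaps of 1.0 kcal/mol or less are left uncalled; a zero-point-corrected energy holds the electronic energy and the zero-point energy of the harmonic vibrations. The hydrogen member comes to a barrier of 8.5 kcal/mol in electronic energy, the methyl member to one of 5.0 kcal/mol: the two lie 3.5 kcal/mol apart, and the methyl member has the lower barrier. The barriers in the zero-point-corrected energy are 9.6 kcal/mol for the hydrogen member and 5.9 kcal/mol for the methyl member: the methyl member has the lower one, by 3.7 kcal/mol. The barriers move by +1.1 kcal/mol for the hydrogen member and by +0.9 kcal/mol for the methyl member between electronic energy and the zero-point-corrected energy; the gap between the two, counted as the methyl member's barrier less the hydrogen member's, changes from -3.5 kcal/mol to -3.7 kcal/mol, by 0.2 kcal/mol. Over 136 counted pairs, made of 153 reactions of this class, by size, the median move is 0.9 kcal/mol for a barrier and 0.2 kcal/mol for a gap, and eight gaps of ten move by 0.4 kcal/mol or less; of the 99 pairs whose gap is called in electronic energy, the order is kept in the zero-point-corrected energy by 94, turned round by none and too close to call for 5; the count holds this pair too. When a further pair of the class is taken up, the estimate of the gap in the zero-point-corrected energy is the gap in electronic energy, to within 0.4 kcal/mol in eight cases of ten; a barrier by itself moves by 0.9 kcal/mol in the median, at least twice as far as a gap (0.2 kcal/mol); these numbers are on the change of the kind of energy alone, not on how true the harmonic treatment is. For this pair the gap's move is 0.2 kcal/mol: within the 0.4 kcal/mol of eight in ten; the pair's order holds: the methyl member has the lower barrier in electronic energy and in the zero-point-corrected energy.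

How often such an estimate holds was counted on some computed cases of the class; for further cases it may hold less often.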